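Bonds to keep track of in `c1c[c:6]([B:1]2OCCO2)co1.C1CC1[C:8](=[O:3])[OH:7]>>c1c[cH:6]co1.C1CO[B:1]([O:3][C:8](C2CC2)=[O:7])O1`: B1-C6 and H7-O7 break, B1-O3 and C6-H7 form.

Reading the left side: `c1c[c:6]([B:1]2OCCO2)co1` has boron B1 on C6 of a five-membered ring that holds one oxygen, and B1 also belongs to a second five-membered ring made of itself, two oxygens and two carbons. `[O:3]=[C:8]([OH:7])C1CC1` is a carboxylic acid on a three-membered carbon ring: C8 carries O3 through a double bond and O7 through a single bond, and O7 carries H7. On the right, `[cH:6]1ccoc1` has the former H7 on C6 where boron stood, and `[O:7]=[C:8]([O:3][B:1]1OCCO1)C1CC1` has B1 bonded to O3, with its two ring oxygens still in place. As drawn, O7-C8 rises to a double bond and C8-O3 drops to a single bond. So the acid hands its hydrogen to the carbon that boron leaves, and boron ends up on the acid's other oxygen.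

The step drawn here, read from left to right, is a protonolysis of a carbon-boron bond by a carboxylic acid through a six-membered ring.

At the saddle point the reacting atoms form a ring of six atoms: B1, O3, C8, O7, H7 and C6. That saddle point and the minima on both sides were optimised at B3LYP-D3(BJ)/def2-SVP, in gas phase. Every other level here is a single point on those structures.

Open questions for these notes: how high is the barrier at the geometry's own level, what does each single-point level give for it, and how far apart are those numbers?

What follows is electronic energy at B3LYP-D3(BJ)/def2-SVP in the gas phase, with each barrier counted from the separated molecules, wherever nothing else is named. The geometry's own level puts the saddle point at a barrier of 13.2 kcal/mol at B3LYP-D3(BJ)/def2-SVP in the gas phase, in electronic energy, above the separated molecules. Starting with the basis set, the single points on those structures come to a barrier of 19.9 kcal/mol at B3LYP-D3(BJ)/def2-TZVP//B3LYP-D3(BJ)/def2-SVP in the gas phase, in electronic energy, above the separated molecules. Then a different functional on that basis set: the same saddle point comes with a barrier of 19.0 kcal/mol at M06-2X/def2-TZVP//B3LYP-D3(BJ)/def2-SVP in the gas phase, in electronic energy, above the separated molecules. The last functional on that basis set has a barrier of 18.7 kcal/mol at ωB97M-V/def2-TZVP//B3LYP-D3(BJ)/def2-SVP in the gas phase, in electronic energy, above the separated molecules.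

Now the two ends of the path, products against reactants, in the same order of levels. The geometry's own level has a -13.2 kcal/mol reaction energy at B3LYP-D3(BJ)/def2-SVP in the gas phase, in electronic energy, between the separate, relaxed molecules of the two sides. The basis-set single point has a -11.8 kcal/mol reaction energy at B3LYP-D3(BJ)/def2-TZVP//B3LYP-D3(BJ)/def2-SVP in the gas phase, in electronic energy, between the separate, relaxed molecules of the two sides. The next functional brings a -14.1 kcal/mol reaction energy at M06-2X/def2-TZVP//B3LYP-D3(BJ)/def2-SVP in the gas phase, in electronic energy, between the separate, relaxed molecules of the two sides. The last one brings a -12.2 kcal/mol reaction energy at ωB97M-V/def2-TZVP//B3LYP-D3(BJ)/def2-SVP in the gas phase, in electronic energy, between the separate, relaxed molecules of the two sides.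

Back to the barrier, for the distance from the geometry's own level, one single-point level at a time. Basis set again at the head of the list: set against B3LYP-D3(BJ)/def2-SVP, B3LYP-D3(BJ)/def2-TZVP//B3LYP-D3(BJ)/def2-SVP raises the barrier, counted from the separated molecules, by 6.7 kcal/mol; both barriers are in electronic energy in the gas phase. Next in line, set against B3LYP-D3(BJ)/def2-SVP, M06-2X/def2-TZVP//B3LYP-D3(BJ)/def2-SVP raises the barrier, counted from the separated molecules, by 5.8 kcal/mol; both barriers are in electronic energy in the gas phase. And for the remaining level, set against B3LYP-D3(BJ)/def2-SVP, ωB97M-V/def2-TZVP//B3LYP-D3(BJ)/def2-SVP raises the barrier, counted from the separated molecules, by 5.5 kcal/mol; both barriers are in electronic energy in the gas phase.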